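`C/[CH:6]=[CH:10]/[CH:1]=[CH:4]\[CH:2]=[CH:8]/[CH3:3]>>C[CH2:6]/[CH:10]=[CH:1]\[CH:4]=[CH:2]/[CH:8]=[CH2:3]`

`C[Si](C)(C)/[CH:6]=[CH:10]/[CH:1]=[CH:4]\[CH:2]=[CH:8]/[CH3:3]>>C[Si](C)(C)[CH2:6]/[CH:10]=[CH:1]\[CH:4]=[CH:2]/[CH:8]=[CH2:3]`

The two reactions drawn here belong to one class: read from left to right, each is a [1,7]-sigmatropic hydrogen shift.

One change separates the two structures: C6 carries a methyl group in the methyl member and a trimethylsilyl group in the trimethylsilyl member. The rest of the drawing is the same. Each reactant is an open chain running C6, C10, C1, C4, C2, C8, C3, with three conjugated double bonds: C10-C6, C4-C1 and C8-C2. In the methyl member the group on C6 brings the chain to eight carbons, giving a triene with a methyl group at either end. In the trimethylsilyl member a silicon atom stands on C6, with three methyl groups of its own. C3 is the terminal carbon at the other end, with three hydrogens, H3 among them.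

Same bond changes in both reactions. H3-C3 breaks and H3-C6 forms. C3-C8, C2-C4 and C1-C10 each rise to a double bond; C8-C2, C4-C1 and C10-C6 each drop to a single bond. The varied group sits directly on C6, the atom where the new bond to H3 forms. Each product is a triene with a methylene end at C3, and its C6 is a saturated carbon with two hydrogens, the former H3 one of them, plus the varied group.

Which barrier is the lower is said only for gaps over 1.0 kcal/mol; the zero of both barriers is the reactant at its lowest located minimum; no structure is optimised anew in the solvent model: the geometries are the gas-phase ones; all barriers here are electronic energies from one level, B3LYP-D3(BJ)/def2-SVP.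

In the gas phase the calculation gives 24.5 kcal/mol for the methyl member and 22.7 kcal/mol for the trimethylsilyl member, a gap of 1.8 kcal/mol with the trimethylsilyl member as the lower.

In a conductor-like polarizable continuum model of acetonitrile the barrier is 25.3 kcal/mol for the methyl member and 23.3 kcal/mol for the trimethylsilyl member; between the two lies a gap of 2.0 kcal/mol, the trimethylsilyl member being the lower.

From the gas phase to the conductor-like model of acetonitrile the methyl member's barrier moves by +0.8 kcal/mol and the trimethylsilyl member's by +0.6 kcal/mol; the trimethylsilyl member's barrier less the methyl member's makes a gap of -1.8 kcal/mol before the change and of -2.0 kcal/mol after, a move of 0.2 kcal/mol.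

For the 169 pairs counted in this class, which 71 reactions make up, a gap moves by 0.1 kcal/mol in the median where a barrier moves by 0.6 kcal/mol (sizes alone), and by 0.5 kcal/mol or less in eight pairs of ten; where the gap is called in the gas phase, in 106 pairs, the order holds in the conductor-like model of acetonitrile in 99, turns in none and is too close to call in 7; this pair is one of those counted.

Should a further pair of this class come up, the gap in the conductor-like model of acetonitrile is usually found within 0.5 kcal/mol of the gap in the gas phase; against a gap's 0.1 kcal/mol, a barrier's own median move is 0.6 kcal/mol: twice as much or more; the 0.5 kcal/mol comes from the spread of the gaps' moves and says nothing of the error of the continuum model.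

For this pair the gap's move is 0.2 kcal/mol: within the 0.5 kcal/mol that covers eight cases of ten; the order of the two holds, with the trimethylsilyl member the lower in the gas phase as in the conductor-like model of acetonitrile.

How often such an estimate holds was counted on some computed cases of the class; for further cases it may hold less often.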